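`[CH:7]#[N+:1][CH2-:9].CCOC(=O)/[CH:2]=[CH:8]/C`

Two bonds have to be made, C7-C8 and C9-C2, and the drawn reaction is `[CH:7]#[N+:1][CH2-:9].CCOC(=O)/[CH:2]=[CH:8]/C>>CCOC(=O)[C@H:2]1[CH2:9][N:1]=[CH:7][C@@H:8]1C`. The step drawn here, read from left to right, is a 1,3-dipolar cycloaddition of a nitrile ylide to an alkene. Take nothing here on trust; start with what the drawing itself allows. In `[CH:7]#[N+:1][CH2-:9]`, C7 carries a single hydrogen and is joined to N1 by a triple bond, N1 bears the formal positive charge, and C9 is a methylene end with the formal negative charge. In `CCOC(=O)/[CH:2]=[CH:8]/C`, C2 carries the ester group, C8 carries the methyl group, and a double bond joins the two. C7 and C9 are the ends of a three-atom chain, C2 and C8 the ends of that double bond, so each new bond joins end to end. C8-C2 drops to a single bond, and C7-N1 drops from a triple to a double bond. The product `CCOC(=O)[C@H:2]1[CH2:9][N:1]=[CH:7][C@@H:8]1C` has a five-membered ring. Walking round it from C2 gives C9, N1, C7 and C8, and the formal charges are gone.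

The rest needs a calculation, and a sceptic wants its terms stated first. Here energies are given in electronic energy at B3LYP-D3(BJ)/def2-SVP in the gas phase, unless something else is named, and a barrier is counted from the complex of the two partners. Its bond language is fixed as well: the charges are IAO charges and the bond orders are of Wiberg's kind, in the IAO basis.

Look at C7 and C8, then at C9 and C2: how far apart are they at a point on the climb, and at what energy? 26% into the stretch of the path in which the bonds change, the electronic energy at B3LYP-D3(BJ)/def2-SVP in the gas phase stands at 6.5 kcal/mol above the complex of the two partners; C7-C8 is 2.38 Å long (bond order 0.21), C9-C2 is 2.73 Å long (0.11). Where, then, does the transition state lie in that stretch? The transition state lies at 32% of the stretch of the path in which the bonds change. How high is that saddle point? The calculation gives a 6.9 kcal/mol barrier in electronic energy above the complex of the two partners at B3LYP-D3(BJ)/def2-SVP in the gas phase. Beside it stands a 7.7 kcal/mol barrier in electronic energy above the complex of the two partners at ωB97M-V/def2-TZVP//B3LYP-D3(BJ)/def2-SVP in the gas phase. How far have the two forming bonds come at the transition state? The two forming bonds have made 23% of their change in bond order at the transition state, on average: by that measure (under 40% early, over 60% late) it is early; where it lies on the way, in per cent of the stretch, is another measure. The path has a single stage.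

The atoms to watch stay C7, C8, C9 and C2. On the far side of the transition state, how long are C7-C8 and C9-C2 now, and where is the energy? 76% into the stretch of the path in which the bonds change, the electronic energy at B3LYP-D3(BJ)/def2-SVP in the gas phase stands at 25.3 kcal/mol below the complex of the two partners; C7-C8 is 1.65 Å long (bond order 0.90), C9-C2 is 2.19 Å long (0.66). Yet the point at 76% of that stretch is not the path's end: its energy stands 35.2 kcal/mol above the minimum at the product end of the path. The whole path carries a reaction energy of -60.5 kcal/mol in electronic energy between the minima at the two ends of the path at B3LYP-D3(BJ)/def2-SVP in the gas phase. For steps of this kind the more reliable ωB97M-V/def2-TZVP puts the reaction energy about 8 kcal/mol lower than B3LYP-D3(BJ)/def2-SVP does, which would make it about -68 kcal/mol for this step.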